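The bonds to be made and broken are read from `CCC[NH:6][CH:1]=O>>CCC[N:6]=[C:1]=O.[H][H]`: H6-H1 has to form, while C1-H1 and N6-H6 have to break. The steps of its class are taken from two public data sets and computed anew: those in which the same pattern of bonds between the same elements forms, breaks and changes in order. The reactant, `CCC[NH:6][CH:1]=O`, is a formamide with a straight propyl chain on nitrogen. N6 carries three groups as drawn: that chain, H6 and C1. C1 carries N6, H1 and a doubly bonded oxygen. The oxygen and the propyl chain have no labels, and none of their bonds stands among the bonds that change. Every species in the reaction is drawn neutral, with no formal charge on any atom. One molecule enters the step and two molecules leave it, and no outside partner takes part. Both hydrogens that end up in the new bond come from the reactant itself, H6 from nitrogen and H1 from the neighbouring carbon. N6 and C1 are directly joined, so the two hydrogens stand on adjacent atoms. At the saddle point the reacting atoms form a ring of four atoms: N6, H6, H1 and C1. Each of the two heavy atoms gives up its hydrogen, and N6-C1 rises to a double bond. The organic product, `CCC[N:6]=[C:1]=O`, is propyl isocyanate: N6 now bears the propyl chain and a double bond to C1, and C1 now bears two double bonds, one to N6 and one to oxygen. The second product, `[H][H]`, is molecular hydrogen, made of H1 and H6. On geometries from B3LYP-D3(BJ)/def2-SVP throughout: electronic energies in the gas phase, with barriers from the minimum at the reactant end of the path. This step's barrier reads 82.1 kcal/mol at B3LYP/def2-SVP and 81.8 kcal/mol at B3LYP-D3(BJ)/def2-SVP, a move by -0.3 kcal/mol. For that change the class's median is -0.4 kcal/mol over 52 steps computed alike; eight of ten lie between -0.8 kcal/mol and -0.1 kcal/mol; this step lies inside that span. A small median move, -0.4 kcal/mol: what counts on a next step of this class computed alike is the allowance, 0.4 kcal/mol around the barrier at B3LYP/def2-SVP with the median added: it held in eight of ten or more of these steps. This step's own sum, 81.7 kcal/mol, misses its barrier at B3LYP-D3(BJ)/def2-SVP by 0.1 kcal/mol: within the allowance; without the median added the miss is 0.3 kcal/mol; this step is itself among the 52 steps counted.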